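`CC1C[C:3](C)(O)[C:1]1=O.[OH2:8]`

The question asks which bonds change when water opens the ring ketone drawn below, how far the barrier of that step is corrected, and what margin to keep on a further step of its class. Of the two reacting carbons of the ketone, C3 carries a methyl group and a hydroxyl group and C1 carries the carbonyl oxygen, while the water brings O8 with H8: `CC1C[C:3](C)(O)[C:1]1=O.[OH2:8]>>CC(C[CH:3](C)O)[C:1](=O)[OH:8]`. The steps classed with this one are steps that start from two molecules, taken from a public data set and computed anew; they share one pattern of bonds with it: a carbon-hydrogen bond forms, a carbon-oxygen bond forms, a carbon-carbon bond breaks and a hydrogen-oxygen bond breaks. For the class it counts which bonds change and which of them share an atom, nothing else in the molecules; no member has more than 10 non-hydrogen atoms. The ketone is a ring of four carbons: C1 is bonded to C3 on one side and, on the other, to a ring carbon that bears a methyl group, and a ring methylene links that carbon to C3. The water has O8 bearing H8 and a second hydrogen. Two bonds break, C3-C1 in the ring and O8-H8 in the water, and two bonds form, C3-H8 and C1-O8, in the same step. At the saddle point C1, C3, H8 and O8 form a ring of four atoms. The product is an open chain: C1 now bears the carbonyl oxygen and the hydroxyl oxygen O8 as a carboxylic acid, and C3 bears the former H8 beside its methyl and hydroxyl groups as a secondary alcohol. In this class two molecules meet at the saddle point; its barriers here are measured from the separated molecules, at B3LYP-D3(BJ)/def2-SVP, gas phase, on that level's own geometries and harmonic frequencies. At absolute zero the vibrations still hold energy, the zero-point energy; its change up to the saddle point corrects the electronic barrier. This step's barrier is 49.0 kcal/mol in electronic energy and 48.7 kcal/mol with zero-point energy: a correction of -0.3 kcal/mol. 66 steps of the class are counted: their median correction is -3.2 kcal/mol, and four of five run from -4.1 kcal/mol to -1.3 kcal/mol; this step's correction lies over that range. Taking 3.2 kcal/mol off the electronic barrier of each of these steps gave the one with zero-point energy to within 1.9 kcal/mol in at least four cases in five: the margin to keep. Tried on this step: 49.0 kcal/mol with 3.2 kcal/mol taken off comes to 45.8 kcal/mol; the calculation gives 48.7 kcal/mol: 2.9 kcal/mol off, outside the margin. On the same geometries the more reliable ωB97M-V/def2-TZVP gives this step an electronic barrier of 57.6 kcal/mol.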